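`CCC[C:3]([CH:1]=[CH2:4])=[N+:6]=[N-:7]`

Question: how high is the barrier of the step drawn below, in which kind of energy, and counted from where?

C3 bears three groups: the propyl chain, the vinyl group that ends in the methylene carbon C4, and the diazo unit that ends in N7. C1 is the vinyl carbon joined to C3. The reaction as drawn is `CCC[C:3]([CH:1]=[CH2:4])=[N+:6]=[N-:7]>>CCC[C:3]1=[CH:1][CH2:4][N:7]=[N:6]1`. The two chain ends C4 and N7 meet: C4-N7 forms. In the same step C1-C3 rises to a double bond, and C4-C1 and C3-N6 each drop to a single bond. The product holds a ring of five atoms, and the propyl chain stays in place on it. As drawn, from left to right, this step is a 1,5-electrocyclisation of a vinyldiazo compound to a 3H-pyrazole.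

The forecaster judged that the vinyl group would have to turn toward the diazo unit. That turn should cost a little against the extended lowest conformer. Bending the linear diazo fragment and pyramidalising C4 should add a further cost. The propyl group was thought to be a spectator. The forecaster reasoned that the step would still be easy, because forming the bond would lose little conjugation and the transition state would gain cyclic delocalisation. For the reaction energy, the forecaster argued that a high-energy diazo unit would be traded for a new carbon-nitrogen sigma bond. The alkene pi bond should be relocated and should stay in the molecule. The forecaster expected a clearly downhill step.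

To fix the terms, the level is ωB97M-V/def2-TZVP//B3LYP-D3(BJ)/def2-SVP in the gas phase and the energies are given in electronic energy, unless something else is named; a barrier is counted from the reactant at its lowest located minimum. The calculation finds a 24.9 kcal/mol barrier in electronic energy above the reactant at its lowest located minimum at ωB97M-V/def2-TZVP//B3LYP-D3(BJ)/def2-SVP in the gas phase for this step. The blind forecast of 16.0 kcal/mol for the barrier in electronic energy above the reactant at its lowest located minimum at ωB97M-V/def2-TZVP//B3LYP-D3(BJ)/def2-SVP in the gas phase lies 8.9 kcal/mol under the calculated value.

Electronic energy is one kind among several. Zero-point energy is the vibrational energy that a molecule keeps even in its lowest state. With that term, the step shows a 23.8 kcal/mol barrier in electronic energy with zero-point energy above the reactant at its lowest located minimum at ωB97M-V/def2-TZVP//B3LYP-D3(BJ)/def2-SVP in the gas phase. Passing on to enthalpy, the step has a 23.2 kcal/mol barrier in enthalpy above the reactant at its lowest located minimum at ωB97M-V/def2-TZVP//B3LYP-D3(BJ)/def2-SVP in the gas phase. The harmonic treatment then yields a 24.5 kcal/mol barrier in free energy (harmonic, 1 atm) above the reactant at its lowest located minimum at ωB97M-V/def2-TZVP//B3LYP-D3(BJ)/def2-SVP in the gas phase. Treating the low modes after Grimme yields a 24.6 kcal/mol barrier in free energy (low modes after Grimme, 1 atm) above the reactant at its lowest located minimum at ωB97M-V/def2-TZVP//B3LYP-D3(BJ)/def2-SVP in the gas phase. A change of standard state gives a 24.5 kcal/mol barrier in free energy (harmonic, 1 M) above the reactant at its lowest located minimum at ωB97M-V/def2-TZVP//B3LYP-D3(BJ)/def2-SVP in the gas phase. The Grimme treatment at that standard state gives a 24.6 kcal/mol barrier in free energy (low modes after Grimme, 1 M) above the reactant at its lowest located minimum at ωB97M-V/def2-TZVP//B3LYP-D3(BJ)/def2-SVP in the gas phase. Going from electronic energy to free energy (low modes after Grimme, 1 M) at B3LYP-D3(BJ)/def2-SVP in the gas phase moves the barrier, counted from the reactant at its lowest located minimum, by 0.3 kcal/mol, which counts as about the same.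

The count also has a second starting point, and from it the step shows a 24.3 kcal/mol barrier in electronic energy above the minimum at the reactant end of the path at ωB97M-V/def2-TZVP//B3LYP-D3(BJ)/def2-SVP in the gas phase.

Where does the step lead? The step has a -15.8 kcal/mol reaction energy in electronic energy between the minima at the two ends of the path at ωB97M-V/def2-TZVP//B3LYP-D3(BJ)/def2-SVP in the gas phase. The calculation also shows a -8.5 kcal/mol reaction energy in electronic energy between the minima at the two ends of the path at B3LYP-D3(BJ)/def2-SVP in the gas phase. The step has a -16.1 kcal/mol reaction energy in electronic energy between the separate, relaxed molecules of the two sides at ωB97M-V/def2-TZVP//B3LYP-D3(BJ)/def2-SVP in the gas phase. The blind forecast of -19.0 kcal/mol for the reaction energy in electronic energy between the separate, relaxed molecules of the two sides at ωB97M-V/def2-TZVP//B3LYP-D3(BJ)/def2-SVP in the gas phase lies 2.9 kcal/mol under the calculated value.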